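`C[N+:8]([CH-:1][C:7](Oc1ccccc1)=[CH2:6])=[CH2:2]`

Which bonds have to be made and broken among C1, C2, C6, C7 and N8 is read from the reaction as drawn: `C[N+:8]([CH-:1][C:7](Oc1ccccc1)=[CH2:6])=[CH2:2]>>C[N:8]1[CH:1]=[C:7](Oc2ccccc2)[CH2:6][CH2:2]1`. The step drawn here, read from left to right, is a 1,5-electrocyclisation of a C-vinyl azomethine ylide. The reactant is an open chain that bears two formal charges. N8 carries the positive charge, a methyl group and a double bond to C2, a methylene end. C1, a carbon with one hydrogen, carries the negative charge and is singly bonded to N8 and to C7. C7 bears a phenoxy group through its oxygen and is doubly bonded to C6, the other methylene end. The product is a neutral five-membered ring of one nitrogen and four carbons. The new bond is C2-C6, which joins the two methylene ends and closes the ring. No pair of atoms bonded in the reactant is parted in the product. C1-C7 rises to a double bond, whereas N8-C2 drops to a single bond, as does C7-C6. In the product, N8 has three single bonds, to C1, to C2 and to its methyl group, and C7 bears the phenoxy group on the double bond. The geometries come from B3LYP-D3(BJ)/def2-SVP and stay the same at both levels; electronic energies in the gas phase are used throughout; by reaction energy is meant the difference between the reactant and the product, each at its lowest located minimum. At M06-2X/def2-TZVP this step's reaction energy is -36.6 kcal/mol; at ωB97M-V/def2-TZVP it is -39.8 kcal/mol: the reaction energy shifts by -3.2 kcal/mol. Within the class, over 124 counted steps, the shift has its median at -3.5 kcal/mol; -4.4 kcal/mol to -2.1 kcal/mol holds eight of ten; among those counted, this step lies inside that span. For a further step of this class, the reaction energy at ωB97M-V/def2-TZVP is estimated as the one at M06-2X/def2-TZVP less 3.5 kcal/mol, allowing 1.4 kcal/mol, that span's farthest reach from its median; it is the shift's spread that the margin measures: how near either level comes to the true value is another matter. On this step: -36.6 kcal/mol less 3.5 kcal/mol gives -40.1 kcal/mol; the value computed at ωB97M-V/def2-TZVP is -39.8 kcal/mol; the difference, 0.3 kcal/mol, is inside the margin.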